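Notes for later: one saddle point, many barriers. In `c1ccc([N-:4][N+:1]#[CH:8])cc1` the phenyl group sits on N4, which carries the formal negative charge. Next to it stands N1 with the formal positive charge, and N1 is triple-bonded to C8, the carbon that holds a single hydrogen. In `CN(C)[C:7]#[N:5]` the dimethylamino group sits on C7, and C7 is triple-bonded to N5, the bare end of that molecule. Drawn as a whole, the step is `c1ccc([N-:4][N+:1]#[CH:8])cc1.CN(C)[C:7]#[N:5]>>CN(C)[c:7]1[n:4](-c2ccccc2)[n:1][cH:8][n:5]1`. Two bonds form, C8-N5 and N4-C7. In the product, C7, N4, N1, C8 and N5 make a ring of five atoms, with the phenyl group on N4 and the dimethylamino group on C7, so these two groups end up on neighbouring ring atoms.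

As drawn, from left to right, this step is a 1,3-dipolar cycloaddition of a nitrile imine to a nitrile.

How high is the barrier of this step? Does one number answer that? What happens to it from one kind of energy to the next, and from where is it counted?

Before any number, the convention: energies are given in electronic energy at ωB97M-V/def2-TZVP//B3LYP-D3(BJ)/def2-SVP in the gas phase, unless something else is named, and a barrier is counted from the separated molecules. The saddle point stands at a barrier of 3.5 kcal/mol in electronic energy above the separated molecules at ωB97M-V/def2-TZVP//B3LYP-D3(BJ)/def2-SVP in the gas phase.

Zero-point energy comes in next, and the calculation has a barrier of 4.5 kcal/mol in electronic energy with zero-point energy above the separated molecules at ωB97M-V/def2-TZVP//B3LYP-D3(BJ)/def2-SVP in the gas phase. Enthalpy comes with a barrier of 4.2 kcal/mol in enthalpy above the separated molecules at ωB97M-V/def2-TZVP//B3LYP-D3(BJ)/def2-SVP in the gas phase.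

The next kind of barrier is the one that enters a rate constant: the cost of reaching the saddle point with all thermal motion counted in.

The harmonic treatment brings a barrier of 16.8 kcal/mol in free energy (harmonic, 1 atm) above the separated molecules at ωB97M-V/def2-TZVP//B3LYP-D3(BJ)/def2-SVP in the gas phase. Changing the treatment of the low modes brings a barrier of 17.8 kcal/mol in free energy (low modes after Grimme, 1 atm) above the separated molecules at ωB97M-V/def2-TZVP//B3LYP-D3(BJ)/def2-SVP in the gas phase. The standard state is the final switch. The harmonic figure now stands at a barrier of 14.9 kcal/mol in free energy (harmonic, 1 M) above the separated molecules at ωB97M-V/def2-TZVP//B3LYP-D3(BJ)/def2-SVP in the gas phase. The low-mode figure stands at a barrier of 15.9 kcal/mol in free energy (low modes after Grimme, 1 M) above the separated molecules at ωB97M-V/def2-TZVP//B3LYP-D3(BJ)/def2-SVP in the gas phase.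

All of that counts from the separated molecules. The path itself starts at a minimum, and that is a zero of its own. From that minimum the saddle point stands at a barrier of 13.5 kcal/mol in electronic energy above the complex of the two partners at ωB97M-V/def2-TZVP//B3LYP-D3(BJ)/def2-SVP in the gas phase. Enthalpy comes to a barrier of 12.6 kcal/mol in enthalpy above the complex of the two partners at ωB97M-V/def2-TZVP//B3LYP-D3(BJ)/def2-SVP in the gas phase. Harmonic free energy comes to a barrier of 15.1 kcal/mol in free energy (harmonic, 1 atm) above the complex of the two partners at ωB97M-V/def2-TZVP//B3LYP-D3(BJ)/def2-SVP in the gas phase. The low-mode treatment comes to a barrier of 14.5 kcal/mol in free energy (low modes after Grimme, 1 atm) above the complex of the two partners at ωB97M-V/def2-TZVP//B3LYP-D3(BJ)/def2-SVP in the gas phase.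

How far apart do the two zeros lie? Counted from the complex of the two partners the barrier in electronic energy at B3LYP-D3(BJ)/def2-SVP in the gas phase is 11.6 kcal/mol higher than counted from the separated molecules. Keep basis-set superposition in mind: with a double-zeta basis, partners that sit close use each other's basis functions, so the complex and the saddle point both come out a few kcal/mol too low relative to the separated molecules.

Now, where does the step lead? The path shows a -70.5 kcal/mol reaction energy in electronic energy between the minima at the two ends of the path at B3LYP-D3(BJ)/def2-SVP in the gas phase. The step has a -76.2 kcal/mol reaction energy in electronic energy between the minima at the two ends of the path at ωB97M-V/def2-TZVP//B3LYP-D3(BJ)/def2-SVP in the gas phase.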